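The bonds to be made and broken are read from the labelled reaction `C[C:6](C#N)=[N+:7]=[N-:1].[CH:5]#[CH:9]>>C[C@:6]1(C#N)[N:7]=[N:1][CH:9]=[CH:5]1`. The step drawn here, read from left to right, is a 1,3-dipolar cycloaddition of a diazo compound to an alkyne. Two bonds form: C6-C5 and N1-C9. No pair of bonded atoms is parted: C6-N7 drops to a single bond, and C5-C9, a triple bond on the left side, drops to a double bond. The left side holds two molecules. In the diazo compound, C6, N7 and N1 form a chain joined by double bonds, with a formal positive charge on N7 and a formal negative charge on N1; C6 carries a methyl group and a cyano group. The other molecule is ethyne, with one hydrogen on each of C5 and C9. The right side holds one neutral molecule, a five-membered ring in the sequence C6, N7, N1, C9, C5. N7 and N1 are doubly bonded in this ring, and neither bears a formal charge. C6 has four different partners, the methyl group, the cyano group, N7 and C5, and the drawing gives this centre one configuration. One set of geometries, optimised at B3LYP-D3(BJ)/def2-SVP, serves both levels; a reaction energy is the difference between the separate, relaxed molecules of the two sides; the comparison is of electronic energies in the gas phase. At B3LYP-D3(BJ)/def2-SVP this step's reaction energy is -48.7 kcal/mol; at B3LYP-D3(BJ)/def2-TZVP it is -44.8 kcal/mol: a shift of +3.9 kcal/mol. For this class (479 counted steps), the same change of level shifts the reaction energy by +5.4 kcal/mol in the median, by +4.5 kcal/mol to +7.5 kcal/mol in eight of ten; this step, one of those counted, lies under that span. As to a further step of the class, add 5.4 kcal/mol to the value at B3LYP-D3(BJ)/def2-SVP, and the result estimates its reaction energy at B3LYP-D3(BJ)/def2-TZVP, with a margin of 2.1 kcal/mol, as far as that span reaches from the median; the margin is on the shift between the two levels alone, not on how accurate either level is. For this step the rule yields -48.7 kcal/mol plus 5.4 kcal/mol, that is -43.3 kcal/mol; the value computed at B3LYP-D3(BJ)/def2-TZVP is -44.8 kcal/mol; the difference, 1.5 kcal/mol, is inside the margin; since the margin is the span's longer side, a step beyond the end nearer the median can still lie inside it.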